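Which bonds change in the step `O=[C:8]=[C:6](Cl)Cl.COC(OC)[C:7]#[C:2]C(F)(F)F>>COC(OC)[C:7]1=[C:2](C(F)(F)F)[C:8](=O)[C:6]1(Cl)Cl`, and what stands at the atoms that react?

Two bonds have to be made, C6-C7 and C8-C2, and none has to be broken outright: C6-C8 drops to a single bond, and C2-C7 drops to a double bond.

As drawn, from left to right, this step is a [2+2] cycloaddition of a ketene with an alkyne to a cyclobutenone.

The left side holds two molecules. The ketene is dichloroketene, `O=[C:8]=[C:6](Cl)Cl`: C8 is the central carbon of its cumulated chain and bears the oxygen, while C6 is the terminal carbon and bears two chlorine atoms. The alkyne, `COC(OC)[C:7]#[C:2]C(F)(F)F`, has a different group at each end of its triple bond. C2 carries a trifluoromethyl group. C7 carries a dimethoxymethyl group, an acetal carbon with two methoxy groups and one hydrogen.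

The right side holds one molecule, `COC(OC)[C:7]1=[C:2](C(F)(F)F)[C:8](=O)[C:6]1(Cl)Cl`. The new bonds pair the ketene's carbons with the alkyne's carbons in one particular way: the chlorine-bearing C6 is joined to C7, the carbon with the acetal group, and the oxygen-bearing C8 is joined to C2, the carbon with the trifluoromethyl group. The product has a single four-membered carbocycle. Within this ring, C8 is a ketone carbon, and C6 is a saturated carbon with two chlorine atoms on it.

Both reaction energies are differences between the separate, relaxed molecules of the two sides, product side less reactant side; the geometries, the harmonic frequencies and the energies all come from one level, B3LYP-D3(BJ)/def2-SVP in the gas phase; the class is one in which two molecules become one; each species counts as an ideal gas at 1 atm, 298.15 K; what is called the entropy term is minus the temperature times the change of entropy: plus where entropy is lost, minus where it is gained.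

For this step the calculation gives a reaction energy of -61.6 kcal/mol in electronic energy and of -42.8 kcal/mol in free energy: its correction is +18.8 kcal/mol.

+16.6 kcal/mol is the entropy term by itself: two freely moving molecules have become one, which trades translation and rotation for vibration; the rest of the correction, +2.2 kcal/mol, is zero-point energy and thermal enthalpy.

Over all 30,148 computed steps in which two molecules become one, whatever their class, none larger than 28 non-hydrogen atoms, the middle one of the corrections is +18.1 kcal/mol; four in five stay between +16.0 kcal/mol and +19.8 kcal/mol; without a class to go by, the rule by the count of molecules gives the estimate: the electronic reaction energy plus 18.1 kcal/mol, with a margin of 2.1 kcal/mol. The margin is too narrow for some kinds of joining, though, whose correction is only about 15 kcal/mol.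

In this one class 108 steps are counted: median correction +16.4 kcal/mol, four fifths of them between +15.1 kcal/mol and +18.1 kcal/mol; this step's own correction lies over that range.

With the class known, add 16.4 kcal/mol to a further step's electronic reaction energy to get the one in free energy, with a margin of 1.7 kcal/mol, that range's farthest reach from its median, which covers at least four in five of the counted steps; the margins told here describe the correction's spread, not the reaction energy's accuracy.

On this step the rule by the count of molecules gives -43.5 kcal/mol against -42.8 kcal/mol computed: 0.7 kcal/mol apart, inside the count's margin of 2.1 kcal/mol.

Worked with the class's median, -61.6 kcal/mol plus 16.4 kcal/mol comes to -45.2 kcal/mol, which lies 2.4 kcal/mol from the computed -42.8 kcal/mol, outside the class's margin of 1.7 kcal/mol; the nearer estimate is the one by the count of molecules.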